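The forecaster had the two drawn structures, the list of bonds that change, and the method to be used. It had no geometry, no energy and no bond order from the calculation itself.

The starting material is `N/C=C(\N)CC(=O)O`, written with labels as `N/[CH:1]=[C:4](\N)C[C:9](=O)[OH:5]`. An alkene joins C1 and C4, and each of these two carbons bears an amino group. C4 also carries a methylene group, and that methylene leads to the acid carbon C9, which holds a carbonyl oxygen and the hydroxyl oxygen O5. The product is `N[C@@H:1]([OH:5])[C@@:4]1(N)C[C:9]1=O`. In it C4, the methylene carbon and C9 make a three-membered ring, C9 keeps its carbonyl oxygen, and O5 now sits on C1. So three bonds have to move. C9-C4 forms. C1-O5 forms. C9-O5 breaks. The four reacting atoms, C1, C4, C9 and O5, make up a ring of four atoms at the transition state.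

From these structures the forecaster reasoned that the two amino groups would push electrons into the alkene. It reasoned that C4 could then attack the acid carbon, and that C1 could carry some positive charge while waiting for the hydroxyl. Against this the forecaster held that an acid carbon should be a reluctant target for such an attack. It expected the small ring ketone to be costly to build. It also expected a price for giving up the conjugated diamino alkene, and for passing the hydroxyl across a cramped four-atom arrangement. The forecaster concluded that the barrier would be very high. It expected the product to lie above the reactant in energy, so it guessed that the saddle point would look like the product. It pictured the carbon-carbon bond as largely made and the carbon-oxygen bond as substantially stretched, and it guessed the same length for both.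

What does the geometry look like at the saddle point? The calculation gives C9-C4 at 1.56 Å and C1-O5 at 1.87 Å and C9-O5 at 1.76 Å at the transition state. For reference, it gives C9-O5 measuring 1.35 Å at the reactant end of the path, and C9-C4 measuring 1.48 Å at the product end of the path beside C1-O5 measuring 1.41 Å. The stationary point has a single imaginary frequency of 477i cm-1. Within that vibration, of the stretching of the three forming and breaking bonds in the imaginary mode, C1-O5 makes up 52%, and of the stretching of the three forming and breaking bonds in the imaginary mode, C9-C4 makes up 8%.

How far has each bond gone? A word on definitions: the bond orders are of Wiberg's kind, in the IAO basis and the charges are IAO charges, at B3LYP-D3(BJ)/def2-SVP. On that footing the calculation finds that C9-C4 stands at 81% of its change in bond order at the transition state, while C1-O5 stands at 47% of its change in bond order. For the acid's own hydroxyl bond, C9-O5 stands at 57% of its change in bond order. The old alkene shows a C4-C1 bond order of 1.02. As for the sequence, along the path C9-C4 changes before C1-O5, and along the path C9-O5 lags behind C9-C4. The whole event is one motion: the path has a single stage.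

The charges speak to the picture of a positive C1. The calculation puts -0.03 e on C1 at the reactant end of the path and 0.16 e on C1 at the transition state. On the travelling oxygen it puts -0.46 e on O5 at the reactant end of the path and -0.57 e on O5 at the transition state.

Now the energies, and the convention comes with them: what follows is electronic energy at ωB97M-V/def2-TZVP on geometries from B3LYP-D3(BJ)/def2-SVP in the gas phase wherever nothing else is named, with each barrier counted from the minimum at the reactant end of the path. The calculation gives a reaction energy of 44.1 kcal/mol in electronic energy between the minima at the two ends of the path at ωB97M-V/def2-TZVP//B3LYP-D3(BJ)/def2-SVP in the gas phase. For the climb it gives a 73.1 kcal/mol barrier in electronic energy above the minimum at the reactant end of the path at ωB97M-V/def2-TZVP//B3LYP-D3(BJ)/def2-SVP in the gas phase.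

That leaves the guesses, one at a time. On the height of the climb, the blind forecast of 62.0 kcal/mol for the barrier in electronic energy above the minimum at the reactant end of the path at ωB97M-V/def2-TZVP//B3LYP-D3(BJ)/def2-SVP in the gas phase came out 11.1 kcal/mol too low. On the ring-closing bond, the blind forecast of 1.95 Å for C9-C4 at the transition state came out 0.39 Å too long. On the bond that lets the hydroxyl go, the forecast of 1.95 Å for C9-O5 came out 0.19 Å too long. On where the saddle point lies along the path, the blind forecast that the transition state would be late holds: the saddle point is late.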